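What has to happen for `CCC/[C:1](C)=[S+:4]/[O-:7].CC(=O)[C:2]#[CH:9]>>CCC[C@:1]1(C)[S:4][O:7][CH:9]=[C:2]1C(C)=O` to give its ring, and how high is the barrier?

Two bonds have to be made, C1-C2 and O7-C9, and no bond is broken outright. Two drawn multiple bonds change as well: C1-S4 drops to a single bond, and C2-C9 drops from a triple to a double bond.

Now take your time over what carries those atoms on the left. C1 bears a propyl group and a methyl group and is double-bonded to S4. S4 has a formal plus charge and is singly bonded to O7, which has a formal minus charge. That gives a chain of three atoms, C1, S4 and O7, whose two ends are C1 and O7. The partner is a terminal alkyne: C9 carries the hydrogen, and C2 carries the acetyl group. Each end of the chain meets one alkyne carbon: C1 joins C2, the carbon with the acetyl group, and O7 joins C9, the carbon with the hydrogen.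

Follow the atoms round the product and you read C1, S4, O7, C9, C2 and back to C1, a five-membered ring. S4 and O7 stay bonded to each other, and the product draws neither with a formal charge. C2-C9 is the double bond of the ring, with the hydrogen still on C9 and the acetyl group still on C2. C1 now carries four single bonds, to the propyl group, the methyl group, S4 and C2, and the product is drawn with one configuration at that centre.

C1-C2 and O7-C9 form in the same step. At its saddle point the reacting atoms form a ring of five atoms. How high does that saddle point stand?

Energies are electronic, at B3LYP-D3(BJ)/def2-SVP; the barrier is counted from the complex of the two partners; each number in a solvent rests on single points at the gas-phase geometries and is set against the gas phase; 0.5 kcal/mol or less counts as about the same. The calculation gives a barrier of 15.7 kcal/mol in the gas phase for this step. The conductor-like model lowers the barrier by 0.9 kcal/mol in acetonitrile and lowers it by 0.4 kcal/mol in toluene: the second counts as about the same as in the gas phase. SMD lowers the barrier by 1.0 kcal/mol in acetonitrile and lowers it by 0.3 kcal/mol in toluene: the second counts as about the same as in the gas phase. Which of the two continuum models is used, the conductor-like one or SMD, moves the barrier by no more than 0.5 kcal/mol for either solvent. Charges are IAO charges. The labelled atoms are the carbons C1, C2 and C9, the sulfur S4 and the oxygen O7 as drawn: at them C1-C2 and O7-C9 form, C1-S4 drops to a single bond and C2-C9 drops from a triple to a double bond. Signs aside, the labelled atoms bear 0.50 e less charge at the transition state than at the reactant end of the path. In every 100 steps computed alike whose labelled atoms bear over 0.10 e less charge, signs aside, at the transition state, acetonitrile in the conductor-like model lowers the barrier in 31, raises it in 33 and leaves it about the same in 36: this step belongs to the 31 with the lower barrier; in SMD acetonitrile lowers this step's barrier. The def2-SVP basis is too small for the bonds of oxidised sulfur. This step's gas-phase barrier is better taken from ωB97M-V/def2-TZVP, which on the same geometries gives 24.9 kcal/mol.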